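On seeing the two structures, the forecaster thought of a ring closure in which a three-atom unit adds across an alkene. The reaction is `CC(=O)[N-:7][N+:2](C)=[CH2:4].C[C:6](C#N)=[CH2:8]>>CC(=O)[N:7]1[N:2](C)[CH2:4][CH2:8][C@:6]1(C)C#N`. As drawn, C4 is the methylene end of the first molecule, N2 is the positively charged nitrogen in its middle, and N7 is the negatively charged nitrogen that carries the acetyl group. In the second molecule C8 is the unsubstituted methylene end of the double bond, and C6 carries both a methyl group and the cyano group. The product is a five-membered ring.

Which of the two new contacts would be the tighter one? The forecaster mistook C4 for the nucleophilic end of the three-atom unit, though in an azomethine imine such as this one that end is the terminal nitrogen, N7. It reasoned that the cyano group would make C8 the electrophilic end of the alkene. The strongest frontier interaction was therefore expected between these two carbons, and that contact was expected to be the closer of the two at the saddle point. The forecaster thought that the acetyl group would dampen the nucleophilicity of N7. It reasoned further that C6 would be hard to reach, since this carbon should become quaternary. The contact between N7 and C6 was therefore expected to remain noticeably stretched.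

How high would the climb be? The forecaster argued that the acetyl group would temper the reactivity of the first molecule, while the cyano group should help the alkene. From these two opposing influences it guessed the height of the barrier with zero-point energy included.

Where on the path would the saddle point lie? The forecaster reasoned that the exchange of two pi bonds for two sigma bonds should release much energy. With both forming bonds expected to be still long, the saddle point should come early.

Now to the calculation, and to names for the two molecules: partner A is `[CH2:4]=[N+:2](C)[N-:7]C(C)=O`, which bears N2, C4 and N7, and partner B is `[CH2:8]=[C:6](C)C#N`, which bears C6 and C8. The transition state located has the exo shape.

What is the separation of the two carbon ends there? The optimised saddle point has a C4-C8 distance of 2.13 Å at the transition state, against a C4-C8 distance of 1.53 Å at the product end of the path. The blind forecast of 2.15 Å for C4-C8 at the transition state came out 0.02 Å too long, which counts as a hit.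

What of the nitrogen end? The same structure shows an N7-C6 distance of 2.43 Å, and the finished ring has an N7-C6 distance of 1.49 Å at the product end of the path. For this second contact, the blind forecast of 2.50 Å for N7-C6 at the transition state came out 0.07 Å too long, which counts as a hit.

How high is the saddle point? A convention comes before any energy: energies are given in electronic energy with zero-point energy at ωB97M-V/def2-TZVP//B3LYP-D3(BJ)/def2-SVP in the gas phase, unless something else is named, and a barrier is counted from the separated molecules. Splitting the climb into its parts, the calculation finds 13.9 kcal/mol of electronic energy to distort partner A into its transition-state shape at B3LYP-D3(BJ)/def2-SVP in the gas phase. The alkene needs 8.1 kcal/mol of electronic energy to distort partner B into its transition-state shape at B3LYP-D3(BJ)/def2-SVP in the gas phase. Against both stands an electronic interaction energy of -17.2 kcal/mol between the two distorted partners at the transition state at B3LYP-D3(BJ)/def2-SVP in the gas phase. The reaction as a whole has a reaction energy in electronic energy with zero-point energy between the separate, relaxed molecules of the two sides at ωB97M-V/def2-TZVP//B3LYP-D3(BJ)/def2-SVP in the gas phase that comes to -41.0 kcal/mol. Across the functionals tried, the barrier in electronic energy with zero-point energy above the separated molecules in the gas phase, always with the saddle point and the minima on both sides as optimised at B3LYP-D3(BJ)/def2-SVP, comes to 6.1 kcal/mol at B3LYP-D3(BJ)/def2-SVP, 13.4 kcal/mol at M06-2X/def2-TZVP, 8.8 kcal/mol at PBE0-D3(BJ)/def2-TZVP, 9.1 kcal/mol at ωB97X-D/def2-SVP and 13.2 kcal/mol at ωB97M-V/def2-TZVP. On the height of the climb, the blind forecast of 13.5 kcal/mol for the barrier in electronic energy with zero-point energy above the separated molecules at ωB97M-V/def2-TZVP//B3LYP-D3(BJ)/def2-SVP in the gas phase came out 0.3 kcal/mol too high, which counts as a hit.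

How far have the bonds come at that point? A word on the measures: the bond orders are of Wiberg's kind, in the IAO basis and the charges are IAO charges, at B3LYP-D3(BJ)/def2-SVP. By these measures C4-C8 stands at 39% of its change in bond order at the transition state, and N7-C6 stands at 21% of its change in bond order. For the pair, the two forming bonds have made 30% of their change in bond order on average. As to the place of the saddle point on the path, the blind forecast that the transition state would be early holds: the saddle point is early.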